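In `C/C=C(\O)[CH:4]([NH2:6])[CH2:9]O>>C/C=C(\O)[C-:4]=[NH2+:6].O[CH3:9]`, which bonds change, and how high is the barrier of this step?

C9-H4 forms. C4-H4 breaks. C4-C9 breaks. A carbon-hydrogen bond forms, a carbon-carbon bond breaks, a carbon-hydrogen bond breaks and a carbon-nitrogen single bond becomes a double bond: this pattern the step shares with the other members of its class, steps that start from one molecule, all from two public data sets, all recomputed at one level. For the class it counts which bonds change and which of them share an atom, nothing else in the molecule; no member has more than 10 non-hydrogen atoms.

The reactant, `C/C=C(\O)[CH:4]([NH2:6])[CH2:9]O`, is an open chain of five carbons with an enol at one end and a primary alcohol at the other. Between those two groups stands C4, the carbon where the changes meet. It bears four substituents: H4, the amino nitrogen N6, the methylene carbon C9 and the hydroxyl-bearing carbon of the enol. C9 carries two further hydrogens and its hydroxyl group, and N6 carries two hydrogens.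

H4 starts on C4 and ends on C9, and C4-C9 is lost in the same step. One molecule becomes two. The fragment that holds C9 is methanol, `[CH3:9]O`, where H4 now stands as the third hydrogen on C9. The other product, `C/C=C(\O)[C-:4]=[NH2+:6]`, has C4-N6 as a new double bond. C4 now bears the enol carbon and N6 alone, with a formal negative charge, and N6 has a formal positive charge. At the saddle point, three of the four named atoms form a ring, and the other labelled atom lies outside it.

In this class one molecule passes through the saddle point; level, geometries and harmonic frequencies: B3LYP-D3(BJ)/def2-SVP, gas phase; both barriers count from the minimum at the reactant end of the path. Vibrations keep half a quantum each even at absolute zero: the zero-point energy; its change on the way to the saddle point goes into the barrier. The electronic barrier of this step, 68.5 kcal/mol, becomes 63.2 kcal/mol with zero-point energy: the correction amounts to -5.3 kcal/mol. -5.0 kcal/mol is the median correction over 89 of the class's steps, and -5.6 kcal/mol to -4.2 kcal/mol holds four in five of them; the step told here lies inside that range. For a further step of the class: its electronic barrier less 5.0 kcal/mol, margin 0.8 kcal/mol: enough in at least four of five counted steps. The rule's answer for this step is 63.5 kcal/mol, the calculated barrier 63.2 kcal/mol; they part by 0.3 kcal/mol: inside the margin. B3LYP-D3(BJ)/def2-SVP puts this step's electronic barrier too low: on the same geometries ωB97M-V/def2-TZVP gives 78.7 kcal/mol.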